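`CCOC(=O)/[C:4]([CH:2]=[CH2:8])=[CH:5]/[CH:1]=[CH:3]\[CH3:11]>>CCOC(=O)[C:4](=[CH:2]/[CH3:8])/[CH:5]=[CH:1]\[CH:3]=[CH2:11]`

`O=[N+]([O-])c1cccc(/[C:4]([CH:2]=[CH2:8])=[CH:5]/[CH:1]=[CH:3]\[CH3:11])c1>>O=[N+]([O-])c1cccc([C:4](=[CH:2]/[CH3:8])/[CH:5]=[CH:1]\[CH:3]=[CH2:11])c1`

Each of the two reactions drawn here, read from left to right, is a [1,7]-sigmatropic hydrogen shift.

The single change between the two structures is the group on C4: the ethoxycarbonyl member carries an ethoxycarbonyl group there, joined through its carbonyl carbon, and the 3-nitrophenyl member carries a benzene ring bearing a nitro group, joined through a ring carbon. The rest of the two reactants is alike. Each is an open-chain conjugated triene whose seven chain carbons run C8, C2, C4, C5, C1, C3, C11; C8 is a methylene end and C11 is a methyl carbon holding H11. The same bonds change in both members. The H11-C8 bond forms and the H11-C11 bond breaks, as H11 passes from one end of the chain to the other. In the same step, C2-C8 drops to a single bond, C5-C4 drops to a single bond and C3-C1 drops to a single bond, while C4-C2 rises to a double bond, C1-C5 rises to a double bond and C11-C3 rises to a double bond. The changed group therefore stands on an interior chain atom: C4 forms and breaks no bond to H11, C2 alone stands between it and C8, and C5, C1 and C3 stand between it and C11. Each product is again a conjugated triene, its chain ending in a methyl carbon at C8 and a methylene end at C11, with the group still on C4.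

Two barriers that lie 1.0 kcal/mol or less apart count as too close to call; one set of geometries, from the gas phase, serves both media; all barriers here are electronic energies from one level, B3LYP-D3(BJ)/def2-SVP; a barrier means, for both members, the height above the reactant at its lowest located minimum. The ethoxycarbonyl member comes to a barrier of 20.7 kcal/mol in the gas phase, the 3-nitrophenyl member to one of 21.6 kcal/mol: 0.9 kcal/mol apart, and so too close to call. The barriers in a conductor-like polarizable continuum model of acetonitrile are 21.1 kcal/mol for the ethoxycarbonyl member and 22.2 kcal/mol for the 3-nitrophenyl member; between the two lies a gap of 1.1 kcal/mol, the ethoxycarbonyl member being the lower. The ethoxycarbonyl member's barrier moves by +0.4 kcal/mol from the gas phase to the conductor-like model of acetonitrile, the 3-nitrophenyl member's by +0.6 kcal/mol; the 3-nitrophenyl member's barrier less the ethoxycarbonyl member's makes a gap of +0.9 kcal/mol before the change and of +1.1 kcal/mol after, a move of 0.2 kcal/mol. Over 165 counted pairs, made of 68 reactions of this class, the median size of a barrier's move is 0.5 kcal/mol, that of a gap's move 0.1 kcal/mol; 0.5 kcal/mol or less is the move of eight gaps in ten; taken over the 103 pairs whose gap is called in the gas phase: the same order in the conductor-like model of acetonitrile in 96, the other order in none, too close to call in 7; this pair is among those counted. For a further pair of this class, take the gap in the gas phase as the estimate of the gap in the conductor-like model of acetonitrile, usually to within 0.5 kcal/mol; a barrier by itself moves by 0.5 kcal/mol in the median, at least twice as far as a gap (0.1 kcal/mol); what is counted is what the change of medium does to a pair's gap, not the error of the continuum model. The gap of this pair moves by 0.2 kcal/mol, which lies within the 0.5 kcal/mol that covers eight cases of ten; in the gas phase the two are too close to call; in the conductor-like model of acetonitrile the ethoxycarbonyl member has the lower barrier.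

How often such an estimate holds was counted on some computed cases of the class; for further cases it may hold less often.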